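The drawing comes first, and only the drawing: `C=CCc1cc(c(O[C@]23C[C@H](C(=O)C=C2OCO3)C[CH:5]=[CH2:1])c(OC)c1)OC.Fc1ccc([C:3]#[N+:2][O-:4])cc1>>[O:4]1[C@@H:5](C[C@H]2C(C=C3[C@](OCO3)(Oc3c(OC)cc(cc3OC)CC=C)C2)=O)[CH2:1][C:3](c2ccc(cc2)F)=[N:2]1`. What sits on the reacting atoms? C1 is a terminal methylene. C5 carries one hydrogen and a methylene link to the ring carbon beside the ketone. C3 bears the fluorophenyl group, and N2 stands between C3 and O4, with a formal positive charge on N2 and a formal negative charge on O4. The substrate also holds a second allyl group, on the arene, and a ring carbon-carbon double bond next to the ketone; the drawing gives both no labels and shows both unchanged in the product.

The drawing shows a cycloaddition of a nitrile oxide to a terminal alkene.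

C1-C3 forms and C5-O4 forms. The product holds a new five-membered ring. C5-C1 turns into a single bond. C3-N2 is drawn triple in the reactant and double in the product. What has to be known beyond this? Do the two new bonds stand equally far formed at the transition state, or has one come further? How much have the bonds of the reactants changed there? Does charge pass between the partners, and in which sense? The drawing answers none of this, and each question needs its own number.

For these questions, the charges and the Wiberg bond orders were computed with GFN2-xTB. The origin of both geometries and energies is OrbMol v2, a neural network potential. The potential mimics ωB97M-V with def2-TZVPD. A small network taught on like steps at the potential's target DFT level corrected both geometries and energies.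

Distances come first. The saddle point shows lengths of 2.19 Å for C1-C3 and 2.29 Å for C5-O4. A distance needs a yardstick, and one comes with a C1-C3 separation of 1.51 Å in the path's last minimum and C5-O4 measuring 1.45 Å at the product end of the path.

What do the bond orders add? The two new bonds have a bond order of 0.27 for C1-C3 at the transition state and a bond order of 0.18 for C5-O4. And the bonds of the reactants? They stand at a bond order of 1.69 for C5-C1 at the saddle, a bond order of 2.05 for C3-N2 and a bond order of 1.38 for N2-O4.

Which partner gives electrons? The substrate has given up electron density at the saddle point, and the fluorophenyl nitrile oxide has taken up electron density at the saddle point.

How high is the barrier, then? For the energies here, energies are gas-phase electronic energy, measured from the complex of the two partners. The step comes out with an activation barrier of 18.6 kcal/mol. And where does the step end, in energy? The drawn step carries an energy of reaction of -46.1 kcal/mol from one end of the path to the other. A single arrangement and conformer of the partners was followed, and a lower one is not ruled out.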